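At first sight the forecaster pictured two molecules, a chain of three atoms and a triple bond. The reaction as drawn is `C[N-:4][N+:9]#[C:1]C(F)(F)F.COCC[C:6]#[CH:8]>>COCC[c:6]1[c:1](C(F)(F)F)[n:9][n:4](C)[cH:8]1`.

As drawn, from left to right, this step is a 1,3-dipolar cycloaddition of a nitrile imine to an alkyne.

Partner A is `C[N-:4][N+:9]#[C:1]C(F)(F)F`, which bears C1, N4 and N9, and partner B is `[CH:8]#[C:6]CCOC`, which bears C6 and C8. In partner A the methyl group stands on N4, N9 lies between N4 and C1, and the trifluoromethyl group stands on C1. In partner B the chain with the ether oxygen stands on C6, and C8 carries the terminal hydrogen. Two bonds form, C1-C6 and N4-C8. The product carries a five-membered ring, with the chain on C6 and the trifluoromethyl group on C1.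

How high should the barrier be? The forecaster reasoned that the trifluoromethyl group drains electron density from the dipole. It reasoned that C1 should therefore be the more electrophilic end. The forecaster judged the alkyne slightly nucleophilic, and it judged the dipole to be the electron-poor partner. C6, the substituted carbon, would meet C1, and C8 would pair with the nitrogen end. The forecaster thought this pairing the less natural one, so it expected a barrier somewhat above that of the most favourable addition of this dipole. The forecaster argued that nitrile imines are reactive dipoles and that the trifluoromethyl group lowers the dipole's acceptor level, so it expected that cost to be kept in check.

How long should the forming bonds be at the transition state, and how should that structure look? The forecaster reasoned that C1, the stronger electrophilic end, should draw C6 in further. It thought that the nitrogen end should interact more weakly with C8, so it expected N4-C8 to be the longer distance. It expected both distances to remain well above bond length. It expected the alkyne to have bent only modestly. The forecaster concluded that the transition state should be early, nearer the complex of the two partners than the product.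

Now to the calculation. The level is ωB97M-V/def2-TZVP//B3LYP-D3(BJ)/def2-SVP in the gas phase, the energies are given in electronic energy and a barrier is counted from the complex of the two partners, unless something else is named. What does the whole path look like? The path runs in one stage. Its two ends are joined by a -112.4 kcal/mol reaction energy between the minima at the two ends of the path, in electronic energy at ωB97M-V/def2-TZVP//B3LYP-D3(BJ)/def2-SVP in the gas phase.

What does it cost to bring the partners into shape? The electronic distortion energy of partner A at B3LYP-D3(BJ)/def2-SVP in the gas phase, 10.5 kcal/mol, is larger than that of partner B, 5.9 kcal/mol. Set against these costs stands an electronic interaction energy of -11.6 kcal/mol between the two distorted partners at the transition state at B3LYP-D3(BJ)/def2-SVP in the gas phase.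

How high is the barrier? The barrier in electronic energy above the complex of the two partners in the gas phase, always with the saddle point and the minima on both sides as optimised at B3LYP-D3(BJ)/def2-SVP, comes to 9.8 kcal/mol at B3LYP-D3(BJ)/def2-SVP, 10.8 kcal/mol at B3LYP-D3(BJ)/def2-TZVP, 12.6 kcal/mol at M06-2X/6-311+G(d,p), 12.2 kcal/mol at ωB97X-D/6-311+G(d,p) and 12.4 kcal/mol at ωB97M-V/def2-TZVP. The blind forecast of 12.0 kcal/mol for the barrier in electronic energy above the complex of the two partners at ωB97M-V/def2-TZVP//B3LYP-D3(BJ)/def2-SVP in the gas phase lies 0.4 kcal/mol under the calculated value and counts as a hit.

How long are the forming bonds? The new ring has a C1-C6 distance of 1.42 Å at the product end of the path and an N4-C8 distance of 1.37 Å. The optimised saddle point, with a single imaginary frequency of 310i cm-1, has a C1-C6 distance of 2.33 Å at the transition state. The forecast of 2.20 Å for C1-C6 is 0.13 Å shorter than the calculated value and counts as a hit. The same structure has an N4-C8 distance of 2.46 Å. The forecast of 2.50 Å for N4-C8 is 0.04 Å longer than the calculated value and counts as a hit.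

Which of the two bonds carries the motion across the saddle? Of the stretching of the two forming bonds in the imaginary mode, C1-C6 makes up 62%, and of the stretching of the two forming bonds in the imaginary mode, N4-C8 makes up 38%.

Next comes the look of the structure as a whole. By bond order is meant the Wiberg bond order in the IAO basis, by charge the IAO charge, at B3LYP-D3(BJ)/def2-SVP. The forming bonds carry a C1-C6 bond order of 0.22 at the transition state and an N4-C8 bond order of 0.18. The bonds within the partners stand at an N9-N4 bond order of 1.54, a C1-N9 bond order of 2.01 and a C6-C8 bond order of 2.64. C1-C6 has covered 17% of the way to its product bond order, and N4-C8 has covered 14% of the way to its product bond order. Between the two, the structure has a synchronicity of 0.91 at the transition state. At the transition state, C1-C6 and N4-C8 are about equally far along. On average the two forming bonds stand at 16% of their change in bond order at the transition state. The blind forecast that the transition state would be early holds: the transition state is early.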